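I look at the drawing before anything else: `CC[C:2]1=[CH:9][CH:1]=[CH:3]C1.FC(F)C[CH:8]=[O:5]>>CC[C@@:2]12C[C@@H:3]([CH:1]=[CH:9]1)[O:5][C@@H:8]2CC(F)F`. An ethyl group sits on C2. C3 carries a hydrogen and no other group. C2, C9, C1 and C3 run as a chain of four carbons inside a five-membered ring, and one methylene closes that ring between C2 and C3. On the other partner, C8 is an aldehyde carbon doubly bonded to O5. C8 also bears a hydrogen and a methylene, and that methylene leads to a carbon with two fluorines.

Now the bonds. Two bonds must form: C2-C8 and C3-O5. C8-O5 drops to a single bond. C2-C9 drops to a single bond. C1-C3 drops to a single bond. C9-C1 rises to a double bond.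

As drawn, from left to right, this step is a hetero-Diels-Alder reaction of a diene with a heterodienophile.

I fix the geometry next. The saddle point and the minima on both sides were optimised at B3LYP-D3(BJ)/def2-SVP. At the saddle point the reacting atoms form a ring of six atoms, and the shape is exo. Every other level is a single point on those geometries.

What is open? How high is the barrier at the geometry's own level? What reaction energy goes with it? What does each further level give, and what shift does it carry against the geometry's own level? I take them one at a time.

I need a convention now. Energies are given in electronic energy at B3LYP-D3(BJ)/def2-SVP in the gas phase and a barrier is counted from the separated molecules, unless something else is named. The calculation gives a barrier of 16.7 kcal/mol at B3LYP-D3(BJ)/def2-SVP in the gas phase, in electronic energy, above the separated molecules. For the two sides I note a reaction energy of -11.0 kcal/mol at B3LYP-D3(BJ)/def2-SVP in the gas phase, in electronic energy, between the separate, relaxed molecules of the two sides.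

I commit to that as my reference and turn to B3LYP/6-31G(d). This single point returns a barrier of 23.8 kcal/mol at B3LYP/6-31G(d)//B3LYP-D3(BJ)/def2-SVP in the gas phase, in electronic energy, above the separated molecules. The two sides come out with a reaction energy of -3.5 kcal/mol at B3LYP/6-31G(d)//B3LYP-D3(BJ)/def2-SVP in the gas phase, in electronic energy, between the separate, relaxed molecules of the two sides. And the shift? From B3LYP-D3(BJ)/def2-SVP to B3LYP/6-31G(d)//B3LYP-D3(BJ)/def2-SVP the barrier, counted from the separated molecules, rises by 7.1 kcal/mol; both barriers are in electronic energy in the gas phase.

Two levels remain. I take ωB97X-D/6-311+G(d,p) now. Here I read a barrier of 20.2 kcal/mol at ωB97X-D/6-311+G(d,p)//B3LYP-D3(BJ)/def2-SVP in the gas phase, in electronic energy, above the separated molecules. For the two sides I write down a reaction energy of -12.6 kcal/mol at ωB97X-D/6-311+G(d,p)//B3LYP-D3(BJ)/def2-SVP in the gas phase, in electronic energy, between the separate, relaxed molecules of the two sides. What is the shift here? From B3LYP-D3(BJ)/def2-SVP to ωB97X-D/6-311+G(d,p)//B3LYP-D3(BJ)/def2-SVP the barrier, counted from the separated molecules, rises by 3.5 kcal/mol; both barriers are in electronic energy in the gas phase.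

Last comes the final single point. The same saddle point now carries a barrier of 20.0 kcal/mol at ωB97M-V/def2-TZVP//B3LYP-D3(BJ)/def2-SVP in the gas phase, in electronic energy, above the separated molecules. The two sides stand at a reaction energy of -13.9 kcal/mol at ωB97M-V/def2-TZVP//B3LYP-D3(BJ)/def2-SVP in the gas phase, in electronic energy, between the separate, relaxed molecules of the two sides. And the final shift? From B3LYP-D3(BJ)/def2-SVP to ωB97M-V/def2-TZVP//B3LYP-D3(BJ)/def2-SVP the barrier, counted from the separated molecules, rises by 3.3 kcal/mol; both barriers are in electronic energy in the gas phase.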